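`C[C:9](=[CH2:5])[CH2:7][B-:8](F)(F)[N+:3](C)=[CH2:4]`

The bond to be made is C5-C4 and the bond to be broken is C7-B8 in `C[C:9](=[CH2:5])[CH2:7][B-:8](F)(F)[N+:3](C)=[CH2:4]>>C[C:9]([CH2:5][CH2:4][N:3](C)[B:8](F)F)=[CH2:7]`. The step drawn here, read from left to right, is a transfer of the allyl group from boron to the imine carbon within the adduct of an allylborane with an imine, over a ring of six, giving an aminoborane.

What is the reactant? In `[CH2:5]=[C:9](C)[CH2:7][B-:8](F)(F)[N+:3](=[CH2:4])C`, B8 carries two fluorine atoms, the formal negative charge and a single bond to N3. N3 carries the formal positive charge and a methyl group, and it is double-bonded to the methylene carbon C4. C7 is a methylene carbon joining B8 to C9, and C9 bears a methyl group and a double bond to the methylene end C5.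

What is the product? The structure `[CH2:7]=[C:9](C)[CH2:5][CH2:4][N:3](C)[B:8](F)F` has no formal charges. Its boron atom B8 has three neighbours: two fluorine atoms and N3. A two-carbon chain of C4 and C5 links N3 to C9, and C7 is a methylene end on C9.

Which other bonds change in the drawing? C9-C7 rises to a double bond, C5-C9 drops to a single bond, and N3-C4 drops to a single bond.

What shape do the reacting atoms take at the saddle point? Their ring there is a chair.

The structures are the gas-phase ones throughout, and a solvent model is laid on them in single-point calculations; every barrier here is an electronic energy at B3LYP-D3(BJ)/def2-SVP; barriers are heights above the reactant at its lowest located minimum. This step's barrier stands at 4.0 kcal/mol in the gas phase and at 5.5 kcal/mol in a conductor-like polarizable continuum model of acetonitrile, and the shift is +1.5 kcal/mol. Across the 81 steps counted in this class, a median shift of +2.1 kcal/mol is found, and a span of +0.9 kcal/mol to +3.2 kcal/mol for eight of ten; this step is one of the counted; it lies within that span. Turning to a further step of this class, its barrier in the gas phase plus 2.1 kcal/mol stands for the one in the conductor-like model of acetonitrile, in most cases within 1.2 kcal/mol, the span's greatest distance from the median; the margin is on the shift alone, not on how true the continuum model is; at 1.2 kcal/mol the margin is over half of the median's 2.1 kcal/mol: the rule says which way the barrier shifts rather than how far. Taking this step as the case, 4.0 kcal/mol plus 2.1 kcal/mol is 6.1 kcal/mol; the calculation in the conductor-like model of acetonitrile gives 5.5 kcal/mol; the two lie 0.6 kcal/mol apart, inside the margin; without the 2.1 kcal/mol of the rule the gap is 1.5 kcal/mol.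

How often such an estimate holds was counted on some computed cases of the class; for further cases it may hold less often.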